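`CC(C)[C:5]1=[C:1](Cl)[C:6](=[O:4])[C:8](=[O:3])[O:2]1>>CC(C)[C:5]([C:1](Cl)=[C:6]=[O:4])=[O:2].[C-:8]#[O+:3]`

`Cl[C:1]1=[C:5](c2ccoc2)[O:2][C:8](=[O:3])[C:6]1=[O:4]>>[O+:3]#[C-:8].Cl[C:1]([C:5](c1ccoc1)=[O:2])=[C:6]=[O:4]`

The two reactions drawn here belong to one class: read from left to right, each is a loss of carbon monoxide from a furan-2,3-dione to an alpha-oxoketene.

Both reactions start from the same core, a five-membered ring with one oxygen in it. Going round from the ring oxygen O2, C5 carries the varied group and is double-bonded to C1, C1 carries the chlorine, C6 is a ketone carbon with O4, and C8 is a carbonyl carbon with O3 that closes the ring back to O2. In both reactions two bonds break, O2-C8 and C8-C6, and no new bond forms. The ring opens, O2-C5 rises to a double bond, C1-C5 drops to a single bond, C6-C1 rises to a double bond and C8-O3 rises to a triple bond. The one change is the group on C5: the isopropyl member has an isopropyl group there, the 3-furyl member a 3-furyl group. C5 stands on neither breaking bond, but it is bonded to O2, so the group's carbon C5 is next to an atom that loses a bond. One product of each reaction is carbon monoxide, made of C8 and O3. The other is an open chain: C5 is now a ketone carbon with O2 and still bears the varied group, and it is joined to C1, which holds the chlorine and belongs to the ketene unit with C6 and O4.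

All barriers here are electronic energies in the gas phase; two barriers that lie 1.0 kcal/mol or less apart count as too close to call; the two barriers have the same kind of zero: the reactant at its lowest located minimum; the geometries come from B3LYP-D3(BJ)/def2-SVP for both levels.

The barriers at M06-2X/def2-TZVP are 31.9 kcal/mol for the isopropyl member and 35.6 kcal/mol for the 3-furyl member; between the two lies a gap of 3.7 kcal/mol, the isopropyl member being the lower.

For the isopropyl member the barrier at ωB97M-V/def2-TZVP is 31.0 kcal/mol, for the 3-furyl member it is 33.9 kcal/mol; between the two lies a gap of 2.9 kcal/mol, the isopropyl member being the lower.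

Going from M06-2X/def2-TZVP to ωB97M-V/def2-TZVP, the barrier of the isopropyl member moves by -0.9 kcal/mol, that of the 3-furyl member by -1.7 kcal/mol; the gap, the 3-furyl member's barrier less the isopropyl member's, goes from +3.7 kcal/mol to +2.9 kcal/mol: a move of 0.8 kcal/mol.

Among 345 counted pairs that 238 reactions of the class form, by size, the median move is 1.2 kcal/mol for a barrier and 0.2 kcal/mol for a gap, and eight gaps of ten move by 0.6 kcal/mol or less; counted over the 196 pairs whose gap is called at M06-2X/def2-TZVP: the same order at ωB97M-V/def2-TZVP in 186, the other order in none, too close to call in 10; the count takes in this pair too.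

Should a further pair of this class come up, what the gap is at M06-2X/def2-TZVP serves as the estimate at ωB97M-V/def2-TZVP, and eight of ten stay within 0.6 kcal/mol of that; against a gap's 0.2 kcal/mol, a barrier's own median move is 1.2 kcal/mol: twice as much or more; these numbers leave aside how near either level comes to the truth.

For this pair the gap's move is 0.8 kcal/mol: beyond the 0.6 kcal/mol that covers eight cases of ten; the pair's order holds: the isopropyl member has the lower barrier at M06-2X/def2-TZVP and at ωB97M-V/def2-TZVP.

How often such an estimate holds was counted on some computed cases of the class; for further cases it may hold less often.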